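Which bonds change when this amine oxide rearranges, and how do its two sides compare?

Start with the groups at the reacting atoms in `C[N+:2](C)([C@H:3](C=O)[CH:6]=[CH2:9])[O-:8]>>C[N:2](C)[O:8][CH2:9]/[CH:6]=[CH:3]\C=O`. As drawn, from left to right, this step is a [2,3]-Meisenheimer rearrangement of an allylic amine oxide.

The reactant is an amine oxide: N2 bears two methyl groups and a formal plus charge, and O8 on N2 has a formal minus charge. N2 is attached to C3, a stereocentre that bears a formyl group and a vinyl group, with C6 as its inner carbon and C9 as its terminal methylene. O8 and C9 have no bond between them on this side. The product is a neutral hydroxylamine ether, in which O8 stands between N2 and C9 and the carbon chain ends in the formyl group. On the product side, C9-O8 is a new bond and C3-N2 is lost. C9-C6 drops to a single bond, and C6-C3 rises to a double bond, drawn with C9 and the formyl carbon cis across it. The stereocentre at C3 is gone, and so are both formal charges.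

Throughout this class one molecule becomes another; the level is B3LYP-D3(BJ)/def2-SVP in the gas phase, for geometries and harmonic frequencies too; both reaction energies are differences between the reactant and the product, each at its lowest located minimum, product side less reactant side; free energies are for ideal gases at 298.15 K, each species at 1 atm; the entropy term of a correction is minus that temperature times the change of entropy, so a loss of entropy gives it a plus sign. For this step the calculation gives a reaction energy of -20.2 kcal/mol in electronic energy and of -22.1 kcal/mol in free energy: its correction is -1.9 kcal/mol. As many molecules come out as went in, so free motion is neither won nor lost to speak of: the entropy term alone comes to -2.0 kcal/mol; what is left of the correction, +0.1 kcal/mol, is zero-point energy and thermal enthalpy. Whatever the class, over 17,607 computed steps in which one molecule becomes another, the largest with 26 non-hydrogen atoms, the middle one of the corrections is +0.1 kcal/mol; four in five stay between -1.6 kcal/mol and +3.1 kcal/mol; for any such step of a class not counted here the rule by the count of molecules lets the electronic reaction energy stand as the estimate; margin 3.0 kcal/mol. The 91 steps counted for this class have their median correction at -1.8 kcal/mol, and four in five of the corrections lie between -2.5 kcal/mol and -1.0 kcal/mol; the step told here stands inside that range. The reaction energy in free energy of a further step of this class is estimated as its electronic reaction energy less 1.8 kcal/mol, the margin being 0.8 kcal/mol (that range's widest reach from the median: at least four in five of the counted corrections are inside that margin); such a margin covers the correction alone and says nothing of how accurate either reaction energy is. Worked on this step, the rule by the count of molecules keeps -20.2 kcal/mol; the calculation has -22.1 kcal/mol; the two lie 1.9 kcal/mol apart, inside the count's margin of 3.0 kcal/mol. With the class known, -20.2 kcal/mol less 1.8 kcal/mol comes to -22.0 kcal/mol, which leaves 0.1 kcal/mol to the computed -22.1 kcal/mol, inside the class's margin of 0.8 kcal/mol; the nearer estimate is the class's.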